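Let us start with what stands on the board. The lactone `CC[C@@:4]1(CC(=O)OC)[CH2:6][C:7](=O)[O:5]1` holds a four-membered ring. Its members are C4, C6, C7 and O5. C4 is bonded to C6 and O5, and it carries two groups outside the ring: an ethyl group and a methylene that leads on to the methyl ester. C6 is a ring methylene with no substituent, bonded to C4 and C7. C7 is the carbonyl carbon of the lactone, and O5 links it back to C4. The ester group thus stands one carbon away from C4, and only hydrogen sits on C6.

Two paths leave this one ring. The loss of carbon dioxide path is `CC[C@@:4]1(CC(=O)OC)[CH2:6][C:7](=O)[O:5]1>>CC[C:4](CC(=O)OC)=[CH2:6].O=[C:7]=[O:5]`. On it C6-C7 and C4-O5 break, C6-C4 rises to a double bond and O5-C7 rises to a double bond. The loss of a ketene path is `CC[C@@:4]1(CC(=O)OC)[CH2:6][C:7](=O)[O:5]1>>CC[C:4](CC(=O)OC)=[O:5].O=[C:7]=[CH2:6]`. On it C6-C4 and O5-C7 break, C6-C7 rises to a double bond and C4-O5 rises to a double bond. So each ring bond that breaks on one path is a ring bond that stays on the other. On both paths C7 keeps its carbonyl oxygen, and the two side groups stay on C4.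

The forecaster reasoned that a positive charge building on C4 would be tertiary and well stabilised. The forecaster thought that the pull of forming carbon dioxide would already be felt at the transition state. The forecaster argued that the ketene path would have to break a carbon-carbon bond to an unstabilised methylene and would form a much less stable partner. The forecaster expected that the loss of carbon dioxide path would have the lower barrier, and it guessed a figure for the gap.

Energies are given in electronic energy at ωB97M-V/def2-TZVP//B3LYP-D3(BJ)/def2-SVP in the gas phase, unless something else is named, and a barrier is counted from the reactant at its lowest located minimum. The blind forecast that the loss of carbon dioxide path would have the lower barrier holds: the barrier in electronic energy above the reactant at its lowest located minimum at ωB97M-V/def2-TZVP//B3LYP-D3(BJ)/def2-SVP in the gas phase on the loss of carbon dioxide path, 40.7 kcal/mol, is lower than that on the loss of a ketene path, 56.5 kcal/mol. As for the gap, the blind forecast of 12.0 kcal/mol for the gap by which the loss of carbon dioxide path would lie below the other, both barriers taken in electronic energy above the reactant at its lowest located minimum at ωB97M-V/def2-TZVP//B3LYP-D3(BJ)/def2-SVP in the gas phase, came out 3.8 kcal/mol too small.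

We now walk each path to its transition state, and by bond order is meant the Wiberg bond order in the IAO basis, at B3LYP-D3(BJ)/def2-SVP. We take the loss of carbon dioxide path to begin with. C4-O5 has made 82% of its change in bond order at the transition state of the loss of carbon dioxide path, and C6-C7 has made 37% of its change in bond order. C4-O5 is further along than C6-C7 at the transition state of the loss of carbon dioxide path. Then we turn to the other pair of ring bonds, on the ketene side of the fork. C6-C4 has made 68% of its change in bond order at the transition state of the loss of a ketene path, and O5-C7 has made 48% of its change in bond order.

Now we put the two paths beside each other. The loss of carbon dioxide path is favoured over the loss of a ketene path, of the paths computed. With both barriers on the board, the barrier in electronic energy above the reactant at its lowest located minimum at ωB97M-V/def2-TZVP//B3LYP-D3(BJ)/def2-SVP in the gas phase of the loss of carbon dioxide path lies 15.8 kcal/mol below that of the loss of a ketene path.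

What sets the two transition states apart? We can ask how far the breaking bonds have come overall. The mean share of their change in bond order that the two breaking bonds have made at the transition state of the loss of a ketene path, 58%, and that at the transition state of the loss of carbon dioxide path, 59%, are about the same. And how evenly do the two bonds of each pair move? The synchronicity at the transition state of the loss of carbon dioxide path, 0.62, is smaller than that at the transition state of the loss of a ketene path, 0.83. Where does each transition state stand on its path? The transition state is central in both paths.

Then come the two product sides, with the alkene and carbon dioxide on one and the ketone and the ketene on the other. The reaction energy in electronic energy between the separate, relaxed molecules of the two sides at ωB97M-V/def2-TZVP//B3LYP-D3(BJ)/def2-SVP in the gas phase on the loss of carbon dioxide path, -4.1 kcal/mol, is lower than that on the loss of a ketene path, 30.4 kcal/mol. One more pair of barriers belongs on the board. The barrier in electronic energy above the reactant at its lowest located minimum at B3LYP-D3(BJ)/def2-SVP in the gas phase on the loss of carbon dioxide path, 35.1 kcal/mol, is lower than that on the loss of a ketene path, 51.1 kcal/mol.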